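Draw the four reactions side by side and the quinone half never changes: every member uses `O=C1C=CC(=O)C(Cl)=C1`. Its partner is a butadiene with one group on an inner carbon, as in `C=CC(=C)F` for the fluoro member, and the labelled reaction for that member is `F[C:4]([CH:8]=[CH2:5])=[CH2:7].O=C1C=C(Cl)C(=O)[CH:1]=[CH:9]1>>O=C1C=C(Cl)C(=O)[C@@H:1]2[CH2:7][C:4](F)=[CH:8][CH2:5][C@H:9]12`.

On the quinone, the reacting double bond is C1-C9, the ring double bond with a hydrogen on each carbon. Both C1 and C9 have a carbonyl carbon right next to them, and the chlorine stands on the ring carbon bonded to the carbonyl carbon beside C1. On the diene, C4 carries the varied group and is bonded to the methylene end C7 and to C8, and C8 is bonded to the other methylene end, C5.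

Two bonds form, C5-C9 and C7-C1. C8-C4 rises to a double bond. C5-C8 drops to a single bond, C4-C7 drops to a single bond and C9-C1 drops to a single bond. In all four members the reacting atoms form a ring of six atoms at the transition state.

What differs is the group on C4, and C4 forms neither new bond. It stands one bond from C7 and two bonds from C5. As drawn, the members fall into two sets: the fluoro, chloro and bromo members put a halogen on C4, and the methyl member puts a carbon there.

What does that swap do to the climb to the transition state, to the energy of the whole reaction, and to the two new bonds as they form?

A word on the energies: unless something else is named, an energy here is an electronic energy at ωB97M-V/def2-TZVP on geometries from B3LYP-D3(BJ)/def2-SVP in the gas phase, and a barrier is counted from the separated molecules. The members are compared by their exo transition states, and the endo ones are left out. Setting the four members side by side, the calculation arranges them in rising order of the barrier in electronic energy above the separated molecules at ωB97M-V/def2-TZVP//B3LYP-D3(BJ)/def2-SVP in the gas phase: the methyl member, 15.8 kcal/mol, and the bromo member, 15.9 kcal/mol, and the chloro member, 16.1 kcal/mol, about the same; the fluoro member, 17.2 kcal/mol. Across the series that amounts to a range of 1.4 kcal/mol between the lowest and the highest value of the barrier in electronic energy above the separated molecules at ωB97M-V/def2-TZVP//B3LYP-D3(BJ)/def2-SVP in the gas phase in the series.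

Now the other end of the reaction: how much energy comes back once the new ring is made? With fluorine on C4, the calculation finds a reaction energy for the fluoro member of -44.9 kcal/mol in electronic energy between the separate, relaxed molecules of the two sides at ωB97M-V/def2-TZVP//B3LYP-D3(BJ)/def2-SVP in the gas phase. Putting a carbon group on C4 brings a reaction energy for the methyl member of -45.8 kcal/mol in electronic energy between the separate, relaxed molecules of the two sides at ωB97M-V/def2-TZVP//B3LYP-D3(BJ)/def2-SVP in the gas phase. Next comes a reaction energy for the chloro member of -45.8 kcal/mol in electronic energy between the separate, relaxed molecules of the two sides at ωB97M-V/def2-TZVP//B3LYP-D3(BJ)/def2-SVP in the gas phase. With bromine on C4 there is a reaction energy for the bromo member of -46.0 kcal/mol in electronic energy between the separate, relaxed molecules of the two sides at ωB97M-V/def2-TZVP//B3LYP-D3(BJ)/def2-SVP in the gas phase.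

Back to the transition state: how far apart are the carbons about to bond? C5-C9 at the transition state of the fluoro member, 2.26 Å, and C7-C1, 2.24 Å, are about the same. C5-C9 at the transition state of the methyl member, 2.26 Å, and C7-C1, 2.25 Å, are about the same. The remaining two optimised structures have C5-C9 at 2.27 Å and C7-C1 at 2.24 Å at the transition state of the chloro member, alongside C5-C9 at 2.27 Å and C7-C1 at 2.24 Å at the transition state of the bromo member.

Distances tell one part of the story about the new bonds. By bond order is meant the Wiberg bond order in the IAO basis, at B3LYP-D3(BJ)/def2-SVP. How far has each new bond come? C5-C9 stands at 35% of its change in bond order at the transition state of the fluoro member, and C7-C1 stands at 35% of its change in bond order. C5-C9 stands at 34% of its change in bond order at the transition state of the methyl member, and C7-C1 stands at 35% of its change in bond order. C5-C9 stands at 34% of its change in bond order at the transition state of the chloro member, and C7-C1 stands at 35% of its change in bond order. C5-C9 stands at 34% of its change in bond order at the transition state of the bromo member, and C7-C1 stands at 35% of its change in bond order.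

Does either new bond run out in front in any member? At the transition state of the fluoro member, C7-C1 and C5-C9 are about equally far along, and C7-C1 and C5-C9 are about equally far along at the transition state of the methyl member. At the transition state of the chloro member, C7-C1 and C5-C9 are about equally far along, and at the transition state of the bromo member, C7-C1 and C5-C9 are about equally far along.

Where along the path does that put the saddle point? The transition state is early in all four members.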